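Question: which atoms and bonds change in the step below, and what barrier does the calculation give for it? In the reaction as drawn, `C[N+:3](=[CH2:4])[N-:5]C(=O)C(F)(F)F.c1ccc([C:1]#[CH:2])nc1>>C[N:3]1[CH2:4][C:1](c2ccccn2)=[CH:2][N:5]1C(=O)C(F)(F)F`, N3 of the left-hand molecule carries a methyl group and N5 a trifluoroacetyl group, and on the alkyne a pyridine ring stands on C1, attached through the ring carbon next to the ring nitrogen. The step drawn here, read from left to right, is a 1,3-dipolar cycloaddition of an azomethine imine to an alkyne. The azomethine imine is a chain of three atoms, C4, N3 and N5. C4 is a methylene end, doubly bonded to N3; N3 bears the formal positive charge; N5 bears the formal negative charge and is singly bonded to N3 and to the carbonyl carbon of the acyl group. The other reactant is a terminal alkyne: C2 carries one hydrogen, and a triple bond joins it to C1. Two bonds form. C4-C1 forms between the methylene end and the alkyne carbon that bears the pyridine ring, and N5-C2 forms between the acylated nitrogen and the alkyne carbon that bears the hydrogen. C4-N3 drops to a single bond, and C1-C2 drops to a double bond. The product holds a five-membered ring of N3, C4, C1, C2 and N5, with no formal charge on either nitrogen. The barriers told here are electronic energies, all at B3LYP-D3(BJ)/def2-SVP; the geometries are those optimised in the gas phase, and a solvent model enters by single-point energies on them; as its zero a barrier has the separated molecules. The barrier of this step is 8.4 kcal/mol in a conductor-like polarizable continuum model of acetonitrile, 7.6 kcal/mol in the SMD (solvation model based on density) continuum model of acetonitrile; that makes a shift of -0.8 kcal/mol. Taking the 207 counted steps of the class together, the shifts centre on a median of -0.7 kcal/mol, with eight of ten inside -1.3 kcal/mol to -0.3 kcal/mol; this step belongs to those counted and lies within that span. Turning to a further step of this class, to get the barrier in the SMD model of acetonitrile, take 0.7 kcal/mol off the one in the conductor-like model of acetonitrile, the margin being 0.6 kcal/mol, the span's greatest distance from the median; the margin takes up the spread of the shift: how near a continuum model comes to a real solvent is another matter; with 0.6 kcal/mol of margin on 0.7 kcal/mol, eight cases of ten share the sign of the shift, while its size runs from -1.3 kcal/mol to -0.3 kcal/mol. Carried out on this step, the rule gives 8.4 kcal/mol less 0.7 kcal/mol, that is 7.7 kcal/mol; computed in the SMD model of acetonitrile, the barrier is 7.6 kcal/mol; the two lie 0.1 kcal/mol apart, inside the margin; had nothing been taken off, 0.8 kcal/mol would lie between the two.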